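`C/[N+:4]([CH2-:9])=[CH:1]\[C:5](C)=O.COC(=O)C[C:3]#[CH:7]`

Same in both reactions: the partner `[CH2-:9]/[N+:4](C)=[CH:1]/[C:5](C)=O`, a chain in which N4 carries a methyl group and links the methylene end C9 to C1, and C1 bears an acetyl group. Same too is the reacting part of the other partner, a terminal alkyne with C7 at its tip and C3 next to it. Drawn out for the (methoxycarbonyl)methyl member: `C/[N+:4]([CH2-:9])=[CH:1]\[C:5](C)=O.COC(=O)C[C:3]#[CH:7]>>COC(=O)C[C:3]1=[CH:7][CH2:9][N:4](C)[C@@H:1]1[C:5](C)=O`. Two bonds form, C1-C3 and C9-C7. C3-C7 goes from triple to double and C1-N4 from double to single as drawn, and N4 ends up in a ring with C1, C3, C7 and C9.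

The one change is the group on C3. The (methoxycarbonyl)methyl member has the alkyne `[CH:7]#[C:3]CC(=O)OC`, where a methylene joins C3 to the ester group. The 1,3-dioxolan-2-yl member has the alkyne `[CH:7]#[C:3]C1OCCO1`, where C3 carries a ring carbon bonded to two oxygens. That places the change directly on an atom that gains a bond; C7 at the other end carries its hydrogen in both. Open points: what happens to the barrier? Of the two new bonds, which one differs between the members, the one ending on C3, the one ending on C7, or both? Does the end of the step differ as well?

Energies now. The setting, unless another is named: electronic energy, ωB97M-V/def2-TZVP//B3LYP-D3(BJ)/def2-SVP, the gas phase, with a barrier measured from the complex of the two partners. In the calculation, going from the (methoxycarbonyl)methyl member to the 1,3-dioxolan-2-yl member lowers the barrier in electronic energy above the complex of the two partners at ωB97M-V/def2-TZVP//B3LYP-D3(BJ)/def2-SVP in the gas phase by 2.8 kcal/mol, from 10.7 kcal/mol to 7.9 kcal/mol.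

Now each transition state, starting from the atom that carries the group. C3 is one end of C1-C3, and the optimised structures have C1-C3 at the transition state of the 1,3-dioxolan-2-yl member, 2.55 Å, is shorter than that bond at the transition state of the (methoxycarbonyl)methyl member, 2.60 Å. Next is C9-C7, at the hydrogen-bearing end of the alkyne: C9-C7 at the transition state of the 1,3-dioxolan-2-yl member, 2.30 Å, is longer than that bond at the transition state of the (methoxycarbonyl)methyl member, 2.22 Å. Read inside one structure at a time, C9-C7 at the transition state of the (methoxycarbonyl)methyl member, 2.22 Å, is shorter than C1-C3, 2.60 Å, and C1-C3 at the transition state of the 1,3-dioxolan-2-yl member, 2.55 Å, is longer than C9-C7, 2.30 Å.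

How far have the bonds come? Bond orders are Wiberg bond orders in the IAO basis, at B3LYP-D3(BJ)/def2-SVP. In these terms, the mean share of their change in bond order that the two forming bonds have made at the transition state of the (methoxycarbonyl)methyl member, 25%, and that at the transition state of the 1,3-dioxolan-2-yl member, 22%, are about the same. As for the position along the path, the transition state is early in both members. How evenly do the two forming bonds move? Here the synchronicity at the transition state of the (methoxycarbonyl)methyl member, 0.77, is smaller than that at the transition state of the 1,3-dioxolan-2-yl member, 0.83.

Where does the step end? The drawn products both hold C3-C7 as a double bond in the ring, with the acetyl group still on C1. Computed, the reaction energy in electronic energy between the minima at the two ends of the path at ωB97M-V/def2-TZVP//B3LYP-D3(BJ)/def2-SVP in the gas phase for the 1,3-dioxolan-2-yl member, -70.5 kcal/mol, is lower than that for the (methoxycarbonyl)methyl member, -66.9 kcal/mol.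

Does the C9-C7 distance at the transition state go along with the barrier here?

In this pair the lower barrier in electronic energy above the complex of the two partners at ωB97M-V/def2-TZVP//B3LYP-D3(BJ)/def2-SVP in the gas phase goes with the longer C9-C7 distance at the transition state.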